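The question is how high the barrier is and how long the forming bonds are at the saddle point for the step `O=C(O)[C@H](OC[C:2]#[CH:8])Cc1cc2cc(Cc3nc(oc3C)-c3ccccc3)oc2cc1.Fc1ccc(C[N:7]=[N+:9]=[N-:3])cc1>>c1c(C[n:7]2[n:9][n:3][c:2](CO[C@@H](C(=O)O)Cc3cc4c(oc(c4)Cc4c(oc(n4)-c4ccccc4)C)cc3)[cH:8]2)ccc(F)c1`.

At first sight the forecaster thought that this uncatalysed azide and terminal alkyne should add in a single thermal step. The forecaster judged the alkyne to be essentially unactivated, and it reasoned that the oxygen on the propargylic carbon should withdraw only slightly by induction. It reasoned that the benzyl group on the azide should behave much like a simple alkyl group. It assumed that the distant rings and the carboxylic acid group would leave the electronics alone. The forecaster expected the barrier to come chiefly from distorting the partners, with the azide bending away from linearity and the alkyne bending at both carbons. It thought that the gain from forming the new ring would arrive too late to help much. The forecaster reasoned that stabilising contacts with the fluorobenzyl ring would bring the barrier below that of simple azide and alkyne pairs. The forecaster pictured the forming bonds as long at the saddle point. It expected C8-N7 to be the shorter bond because N7 should carry the largest share of the azide's highest occupied orbital. It reasoned that C8 should be open to attack as well. The forecaster expected C2-N3 to be the longer bond.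

In the reactants C2 and C8 share the triple bond, and C8 bears the terminal hydrogen. The azide chain runs N7, N9, N3, with the fluorobenzyl group on N7. In the product C8-N7 and C2-N3 are the new bonds of the ring.

As drawn, the step is a cycloaddition of an azide to a terminal alkyne that gives the 1,4-triazole.

OrbMol v2 (a neural network potential) supplied energies and coordinates. The potential stands in for ωB97M-V/def2-TZVPD. A small network trained on related steps at the potential's target DFT level corrected geometries and energies alike.

Barriers are counted from the separated molecules, as gas-phase electronic energy.

For the height of the step the computation returns a 17.3 kcal/mol barrier. The blind forecast of 20.0 kcal/mol for the barrier lay 2.7 kcal/mol too high. For the overall change there is a -78.2 kcal/mol reaction energy, between the separate, relaxed molecules of the two sides. A single initial conformer underlies the barrier.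

GFN2-xTB provided charges and Wiberg bond orders. The forming bonds appear as C8-N7 with a bond order of 0.26 at the transition state and C2-N3 with a bond order of 0.25. Beside these stand C8-C2 with a bond order of 2.59, N7-N9 with a bond order of 1.47 and N9-N3 with a bond order of 2.10. The new ring bonds come as C8-N7 measuring 1.35 Å at the end of the path and C2-N3 measuring 1.36 Å at the end of the path.

The geometry of the saddle point has C8-N7 of length 2.12 Å at the saddle point. The guess of 2.07 Å for C8-N7 was 0.05 Å too short. The other forming bond appears as C2-N3 measuring 2.18 Å at the transition state. The guess of 2.22 Å for C2-N3 was 0.04 Å too long.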